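`C/C=[C:1](C)\[N:8]=[C:6](\C)[NH2:4]`

Take the bonds that have to be made and broken at C1, N4, C6 and N8, and read them off the reaction as drawn: `C/C=[C:1](C)\[N:8]=[C:6](\C)[NH2:4]>>C[C:6]#[N:8].C/C=[C:1](/C)[NH2:4]`. A carbon-nitrogen bond forms, two carbon-nitrogen bonds break and a carbon-nitrogen double bond becomes a triple bond: this pattern the step shares with the other members of its class, steps that start from one molecule, all from a public data set, all recomputed alike. Of a structure only the changing bonds, and which of them have an atom in common, decide on membership; 9 non-hydrogen atoms is the largest member's size.

What is the molecule you start from? It is an amidine. C6 carries a methyl group, the amino nitrogen N4 with its two hydrogens, and a double bond to N8. And what does N8 carry? It has two neighbours, C6 and C1, and no hydrogen. C1 is an alkene carbon: it bears a methyl group and is double-bonded to a carbon with one hydrogen and one methyl group. Where do you find N4 relative to C1? The two stand apart in the reactant, with C6 and N8 between them.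

Now the changes. C1-N4 forms, C1-N8 and C6-N4 break, and C6-N8 rises to a triple bond. At the saddle point the reacting atoms C1, N8, C6 and N4 form a ring of four atoms. What do you get from it? Two molecules: acetonitrile, in which the sole neighbour of N8 is C6, and an enamine, in which C1 now bears N4 as an amino group.

Electronic energies in the gas phase, barriers from the minimum at the reactant end of the path; both levels on geometries from B3LYP-D3(BJ)/def2-SVP. From B3LYP-D3(BJ)/def2-SVP to ωB97M-V/def2-TZVP this step's barrier goes from 87.2 kcal/mol to 85.9 kcal/mol: by -1.3 kcal/mol. Its class, 36 steps computed alike, has a median of -2.5 kcal/mol for that change, with eight of ten from -4.3 kcal/mol to +1.8 kcal/mol: this step lies inside that span. The class's median move, -2.5 kcal/mol, is smaller than the allowance, so it is the allowance that counts; for a next step of this class computed alike, add the class's median to its barrier at B3LYP-D3(BJ)/def2-SVP and allow 4.3 kcal/mol either way for the barrier at ωB97M-V/def2-TZVP: it held in eight of ten or more of these steps. This step's own barriers, 87.2 kcal/mol at B3LYP-D3(BJ)/def2-SVP and 85.9 kcal/mol at ωB97M-V/def2-TZVP, differ by 1.3 kcal/mol; once the median is added the distance is 1.2 kcal/mol (the sum: 84.7 kcal/mol): within the allowance. This step belongs to the 36 steps counted.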